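The forecaster starts from this pair of structures, and so do we: `Fc1cccc(/[CH:7]=[CH:4]/[CH2:3][B:9](Cl)Cl)c1>>Fc1cccc([C@H:7]([CH:4]=[CH2:3])[B:9](Cl)Cl)c1`. As drawn, from left to right, this step is a 1,3-borotropic shift of an allylboron compound.

The forecaster reasoned that no other molecule would be involved and that the step should pass through one cyclic transition state. Let us read the drawing with that thought in mind. On the left, C3 is a methylene end carrying B9, and B9 carries two chlorines. C4 joins C3 to C7, C7 carries the fluorinated ring, and C4-C7 is drawn double. On the right, B9 is bonded to C7 and the double bond stands at C3-C4. So B9-C7 forms, B9-C3 breaks, C4-C7 drops to a single bond and C3-C4 rises to a double bond.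

The forecaster pictured the empty orbital on boron reaching across to the far end of the allyl unit while the bond to the near carbon stretches. The forecaster reasoned that the two chlorines would donate lone-pair density into that orbital. To the forecaster, this should reduce the appetite of boron for the pi electrons and leave the bridging transition state less stabilized. That effect was expected to push the barrier up, and the forecaster settled its estimate of the barrier on that ground. The forecaster argued that the conjugation between alkene and ring would be lost in the product. The forecaster concluded that the product should lie slightly above the reactant. The transition state was therefore expected to be central. The forecaster pictured boron placed roughly symmetrically over C3 and C7 with both partial bonds long. The breaking bond B9-C3 was expected to be a little shorter than the forming bond B9-C7, since the step should cost a little energy overall, but here the forecaster mistakenly ran Hammond's postulate backwards: an uphill step points to a more product-like transition state.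

Now we turn to the calculation, and we take the energy first. Here the level is ωB97M-V/def2-TZVP//B3LYP-D3(BJ)/def2-SVP in the gas phase, energies are told in electronic energy and a barrier is measured from the minimum at the reactant end of the path, save where something else is named. We locate a saddle point with a single imaginary frequency of 360i cm-1. On the geometries optimised at B3LYP-D3(BJ)/def2-SVP, the saddle point's and those of the minima on both sides, the barrier in electronic energy above the minimum at the reactant end of the path in the gas phase comes to 26.1 kcal/mol at B3LYP-D3(BJ)/def2-SVP, 27.6 kcal/mol at B3LYP-D3(BJ)/def2-TZVP, 20.9 kcal/mol at M06-2X/6-311+G(d,p), 20.6 kcal/mol at PBE0-D3(BJ)/def2-SVP and 22.6 kcal/mol at ωB97M-V/def2-TZVP. The blind forecast of 22.0 kcal/mol for the barrier in electronic energy above the minimum at the reactant end of the path at ωB97M-V/def2-TZVP//B3LYP-D3(BJ)/def2-SVP in the gas phase lies 0.6 kcal/mol under the calculated value and counts as a hit. For the step as a whole we have a 4.5 kcal/mol reaction energy in electronic energy between the minima at the two ends of the path at ωB97M-V/def2-TZVP//B3LYP-D3(BJ)/def2-SVP in the gas phase.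

Let us go to the geometry, beginning with the bond that forms. The product has B9-C7 measuring 1.58 Å at the product end of the path. The optimised saddle point has B9-C7 measuring 1.76 Å at the transition state. The forecast of 2.22 Å for B9-C7 is 0.46 Å longer than the calculated value. Next we take the bond that breaks. The reactant has B9-C3 measuring 1.57 Å at the reactant end of the path. At the saddle point we find B9-C3 measuring 1.90 Å at the transition state. The forecast of 2.12 Å for B9-C3 is 0.22 Å longer than the calculated value. B9-C7 at the transition state, 1.76 Å, is shorter than B9-C3, 1.90 Å. The forecast that B9-C3 would be the shorter of the two does not hold.

One question remains on the board: where on the path does this structure stand? The bond orders are of Wiberg's kind, in the IAO basis and the charges are IAO charges, at B3LYP-D3(BJ)/def2-SVP. Around boron we find a bond order of 0.63 for B9-C7 at the transition state and a bond order of 0.52 for B9-C3. In the allyl frame we find a bond order of 1.35 for C3-C4 and a bond order of 1.16 for C4-C7. B9-C7 has covered 65% of the way to its product bond order. B9-C3 has covered 48% of the way to its product bond order. The two forming and breaking bonds have made 57% of their change in bond order on average. The blind forecast that the transition state would be central holds: the saddle point is central.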